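`COC(=O)[C:3](C#N)=[N+:1]=[N-:4].CC(=O)O[CH:8]=[CH2:7]`

As drawn, the diazo carbon C3 carries a methyl ester group and a cyano group and is joined through N1 to the terminal nitrogen N4. The alkene has an unsubstituted methylene end, C7, and a carbon C8 that bears the acetate oxygen. For naming, partner A is `COC(=O)[C:3](C#N)=[N+:1]=[N-:4]`, which bears N1, C3 and N4, and partner B is `[CH2:7]=[CH:8]OC(C)=O`, which bears C7 and C8. The whole step is `COC(=O)[C:3](C#N)=[N+:1]=[N-:4].CC(=O)O[CH:8]=[CH2:7]>>COC(=O)[C@:3]1(C#N)[N:1]=[N:4][C@H:8](OC(C)=O)[CH2:7]1`. Two new bonds are needed: C3-C7 forms and N4-C8 forms, so a ring closes. In the drawn product C7-C8 and N1-C3 each drop to a single bond.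

The forecaster reasoned that the two groups on C3 would make the dipole a strong acceptor with its main empty lobe on C3. It reasoned that the acetate oxygen would push density toward C7. From this the forecaster expected the carbon-carbon contact to be the more developed one at the saddle point, and it expected the nitrogen-carbon contact to be much longer there. The forecaster judged the pairing of the two molecules to be a favourable match, so that the climb from the complex should be easy.

The reacting atoms form a ring of five atoms at the saddle point, and the optimised structure shows 2.19 Å for C3-C7 and 2.17 Å for N4-C8 at the transition state. The forecast of 2.20 Å for C3-C7 came out 0.01 Å too long, which counts as a hit. On the nitrogen side, the forecast of 2.75 Å for N4-C8 came out 0.58 Å too long. How far has each bond come? Here bond orders are Wiberg bond orders in the IAO basis and charges are IAO charges, at B3LYP-D3(BJ)/def2-SVP. By that count, the bond order of C3-C7 at the transition state, 0.37, and that of N4-C8, 0.35, are about the same. In the imaginary mode, C3-C7 makes up 56% of the stretching of the two forming bonds in the imaginary mode. The blind forecast that C3-C7 would be further along than N4-C8 at the transition state meets a near tie: the lengths are almost equal and the bond orders tip only marginally its way, so C3-C7 is not ahead by enough on every measure for a firm call. Regarding its place between the two ends, this is an early transition state, and the path runs in one stage.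

How high is the climb? For the energies, barriers are counted from the complex of the two partners; unless something else is named they are given in electronic energy, in the gas phase, at ωB97X-D/def2-TZVP//B3LYP-D3(BJ)/def2-SVP. The calculation finds a barrier in electronic energy above the complex of the two partners at ωB97X-D/def2-TZVP//B3LYP-D3(BJ)/def2-SVP in the gas phase that comes to 27.7 kcal/mol. The blind forecast of 13.0 kcal/mol for the barrier in electronic energy above the complex of the two partners at ωB97X-D/def2-TZVP//B3LYP-D3(BJ)/def2-SVP in the gas phase came out 14.7 kcal/mol too low. What does it cost to bend each molecule into shape? In the decomposition, the 29.2 kcal/mol of electronic energy to distort partner A, the 12.0 kcal/mol of electronic energy to distort partner B and the electronic interaction energy of -24.1 kcal/mol between them add up to the barrier of 17.1 kcal/mol in electronic energy above the separated molecules at B3LYP-D3(BJ)/def2-SVP in the gas phase. The step ends with a reaction energy of -22.1 kcal/mol in electronic energy between the minima at the two ends of the path at ωB97X-D/def2-TZVP//B3LYP-D3(BJ)/def2-SVP in the gas phase.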